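A: When this ring closes, how far along are the new bonds at the transition state?

B: Let us make that pointed: which of the two new bonds has come further at the saddle point? Begin with the drawing, `O=C1CC[N+:3](=[CH2:7])[N-:9]1.FC(F)(F)[N:4]=[CH2:2]>>O=C1CC[N:3]2[CH2:7][N:4](C(F)(F)F)[CH2:2][N:9]12`.

As drawn, from left to right, this step is a 1,3-dipolar cycloaddition of an azomethine imine to an imine.

Partner A is `[CH2:7]=[N+:3]1CCC(=O)[N-:9]1`, which bears N3, C7 and N9, and partner B is `[CH2:2]=[N:4]C(F)(F)F`, which bears C2 and N4.

Look at partner A. N3 carries the positive charge and a double bond to the methylene carbon C7, while N9 carries the negative charge. Both nitrogens belong to a five-membered ring, and the carbonyl group stands next to N9. In partner B, N4 is double-bonded to C2, and the trifluoromethyl group stands on N4.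

Now compare the two sides of the arrow. Two bonds form, C7-N4 and N9-C2, and a new ring of N3, C7, N4, C2 and N9 closes. C7-N3 drops to a single bond, and N4-C2 drops to a single bond.

That leaves several open questions. Does the path run through one stage or several? How long are the new bonds at the top? Which partner gives up electrons? What does the climb cost?

Take the path itself: along the path the bonds change in one stage. The saddle point has a single imaginary frequency of 340i cm-1. Its optimised structure has C7-N4 at 2.28 Å and N9-C2 at 1.85 Å at the transition state. For comparison, the finished ring has C7-N4 measuring 1.47 Å at the product end of the path and N9-C2 measuring 1.45 Å.

Lengths alone give only part of the answer, so we turn to bond orders and charges. Charges are IAO charges and bond orders are Wiberg bond orders in the IAO basis, at B3LYP-D3(BJ)/def2-SVP. The two new bonds appear as C7-N4 with a bond order of 0.26 at the transition state and N9-C2 with a bond order of 0.54. The two drawn double bonds stand at C7-N3 with a bond order of 1.51 and N4-C2 with a bond order of 1.38. Measured against the whole change, C7-N4 has made 25% of its change in bond order, and N9-C2 has made 52% of its change in bond order. This answers your question: at the transition state, C7-N4 is less advanced than N9-C2. As for its place on the path, the transition state is early.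

Which way does charge move? Partner A has given up 0.24 e of charge at the transition state, and partner B has taken up 0.24 e of charge at the transition state.

Energies come next, and one convention covers them: unless something else is named, an energy here is an electronic energy at ωB97M-V/def2-TZVP on geometries from B3LYP-D3(BJ)/def2-SVP in the gas phase, and a barrier is counted from the complex of the two partners.

What does it cost to bend each partner into its shape at the saddle point? Here, the electronic distortion energy of partner A at B3LYP-D3(BJ)/def2-SVP in the gas phase, 9.0 kcal/mol, is smaller than that of partner B, 13.9 kcal/mol. Set against that cost is an electronic interaction energy of -27.7 kcal/mol between the two distorted partners at the transition state at B3LYP-D3(BJ)/def2-SVP in the gas phase.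

How high is the climb? The calculation gives a barrier of 8.9 kcal/mol in electronic energy above the complex of the two partners at ωB97M-V/def2-TZVP//B3LYP-D3(BJ)/def2-SVP in the gas phase.

And where does the step end? The path closes with a reaction energy in electronic energy between the minima at the two ends of the path at ωB97M-V/def2-TZVP//B3LYP-D3(BJ)/def2-SVP in the gas phase that comes to -29.3 kcal/mol.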